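`C/[N+:1]([O-:2])=[CH:5]/C1CC1.CO[CH:3]=[CH2:7]>>CO[C@@H:3]1[O:2][N:1](C)[C@@H:5](C2CC2)[CH2:7]1`

`C/[CH:5]=[N+:1](/C)[O-:2].CO[CH:3]=[CH2:7]>>CO[C@@H:3]1[O:2][N:1](C)[C@@H:5](C)[CH2:7]1`

One class holds both reactions shown: taken from left to right as drawn, either one is a 1,3-dipolar cycloaddition of a nitrone to an alkene.

One group is changed between the two drawings: the cyclopropyl member has a cyclopropyl ring on C5, and the methyl member has a methyl group there. On the left-hand side of each reaction stand two molecules. One is the nitrone, in which C5 is double-bonded to N1, N1 carries a methyl group and a formal positive charge, and O2 on N1 carries a formal negative charge. The other is an alkene with its double bond between C3 and C7, a methoxy group on C3 and a methylene end at C7. On the right-hand side stands one molecule, a five-membered ring running through O2, N1, C5, C7 and C3, with no formal charges. Two new bonds close this ring in both members: C5-C7 and O2-C3. C5-N1 drops to a single bond, and C7-C3 drops to a single bond. C3 and C5 are drawn as stereocentres on the right-hand side. The changed group stands directly on C5, an atom whose bonds change: on the left-hand side on the carbon of the double bond to N1, on the right-hand side on the ring carbon bonded to N1 and C7.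

One definition serves both members: right-hand side less left-hand side, taken between the separate, relaxed molecules of the two sides; structures are not part of the comparison: reactants and products are those optimised at B3LYP-D3(BJ)/def2-SVP for both levels; the four reaction energies are electronic energies, computed for the gas phase; which member has the lower, that is the more negative, reaction energy is said only for differences above 1.0 kcal/mol.

At B3LYP-D3(BJ)/def2-SVP the cyclopropyl member shows a reaction energy of -33.8 kcal/mol, the methyl member one of -32.8 kcal/mol; with a difference of 1.0 kcal/mol no lower member is named.

At ωB97M-V/def2-TZVP the reaction energy of the cyclopropyl member is -37.3 kcal/mol and that of the methyl member -36.1 kcal/mol; the cyclopropyl member's reaction energy is the lower of the two, by 1.2 kcal/mol.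

Subtracting the cyclopropyl member's reaction energy from the methyl member's gives the energy of a formal exchange: the methyl member's reaction forwards, the cyclopropyl member's backwards.

The step from B3LYP-D3(BJ)/def2-SVP to ωB97M-V/def2-TZVP changes the reaction energy of the cyclopropyl member by -3.5 kcal/mol and that of the methyl member by -3.3 kcal/mol; that takes the difference from +1.0 kcal/mol to +1.2 kcal/mol: a change of 0.2 kcal/mol.

The count for this class covers 534 pairs built from 643 reactions: this change of level shifts a reaction energy by 3.7 kcal/mol and the difference within a pair by 0.8 kcal/mol, median sizes; in eight pairs out of ten the difference changes by at most 1.6 kcal/mol; a lower member is named at B3LYP-D3(BJ)/def2-SVP in 385 pairs; at ωB97M-V/def2-TZVP that member stays lower in 341, gives way in 1, and the call is too close in 43; this pair is one of the pairs counted for the class.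

On a further pair from this class, the difference at B3LYP-D3(BJ)/def2-SVP serves as the estimate at ωB97M-V/def2-TZVP, to within 1.6 kcal/mol eight times out of ten; the ranking is kept in 341 of 385 ranked pairs; one reaction energy alone shifts by 3.7 kcal/mol in the median, at least double the 0.8 kcal/mol of a difference; the counts compare one setting with the other and give no verdict on either level.

For this pair the rule is off by 0.2 kcal/mol, a miss within the 1.6 kcal/mol that covers eight pairs in ten; at B3LYP-D3(BJ)/def2-SVP no lower member can be named, while at ωB97M-V/def2-TZVP the cyclopropyl member lies lower.

How often such an estimate holds was counted on some computed cases of the class; for further cases it may hold less often.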